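Notes on one step, diazo ketone to ketene: `CC(=O)N(C)[CH2:4][C:1](=O)[CH:3]=[N+:6]=[N-:7]>>CC(=O)N(C)[CH2:4][CH:3]=[C:1]=O.[N:6]#[N:7]`.

Groups first, left side. C3 is the diazo carbon: it carries one hydrogen and N6, and N6 carries the terminal N7, with the formal plus on N6 and the formal minus on N7. C1 stands right next to it, a ketone carbon bonded to C3, to C4 and to its oxygen. C4 is a methylene carbon on the other side of C1. It carries the amide nitrogen, and that nitrogen bears a methyl group and an acetyl group. So the drawn chain runs C4, C1, C3, N6, N7, with the carbonyl carbon between the other two carbons.

Now the right side. The carbon chain reads C4, C3, C1: C4 is bonded to C3, and C1 stands at the end of the chain, double-bonded to C3 and to its oxygen. That end is the ketene. N6 and N7 have gone off as dinitrogen, a separate molecule. The amide nitrogen stays on C4, the hydrogen stays on C3, and nothing inside the amide part changes in the drawing.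

Reading across the arrow: C4-C3 forms, C4-C1 breaks, C3-N6 breaks. C1-C3 rises to a double bond, and N6-N7 goes from the drawn double bond to a triple bond. That makes one bond forming and two breaking in the same step, and the formal charges of the diazo group are gone on the right. C4 changes partners and takes its amide nitrogen along, and the carbon that held the diazo group ends up holding C4.

How high is the saddle point for that change?

No structure was relaxed in a solvent: each number there rests on single points at the gas-phase geometries and is set against the gas phase; energies are electronic, at B3LYP-D3(BJ)/def2-SVP, the barrier counted from the minimum at the reactant end of the path; 0.5 kcal/mol or less counts as about the same.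

The calculation gives this shift of C4 a barrier of 42.5 kcal/mol in the gas phase.

With the conductor-like model, acetonitrile raises the barrier by 1.3 kcal/mol; toluene raises it by 0.6 kcal/mol.

With SMD, acetonitrile raises the barrier by 1.6 kcal/mol; toluene raises it by 1.4 kcal/mol.

Between the conductor-like model and SMD the barrier differs most for toluene: by 0.8 kcal/mol, SMD's being the higher.

By charge is meant the IAO charge.

The labelled atoms are C1, the ketone carbon; C3, the diazo carbon; C4, the methylene carbon; and N6 and N7, the two diazo nitrogens; at them C4-C3 forms, C4-C1 and C3-N6 break, C1-C3 rises to a double bond and N6-N7 becomes a triple bond.

The labelled atoms bear 0.36 e less charge, whatever its sign, at the transition state than at the reactant end of the path.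

Take 100 steps computed alike whose labelled atoms bear over 0.10 e less charge, signs aside, at the transition state: acetonitrile in the conductor-like model lowers the barrier in 31 of them, leaves it about the same in 36 and raises it in 33; this step is among the 33 with the higher barrier; in SMD acetonitrile raises this step's barrier.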